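The bonds we have to make stand in `C/[N+:5]([CH2-:1])=[CH:3]/C.C/[CH:7]=[CH:6]\CC#N>>C[N:5]1[CH2:1][C@@H:7](C)[C@@H:6](CC#N)[C@H:3]1C`: C3-C6 forms, and C1-C7 forms. That drawing is the methyl member, and nothing in it has to break outright; C6-C7 drops to a single bond, and C3-N5 drops to a single bond.

Let us look at the two molecules one at a time. The dipole `[CH2-:1]/[N+:5](C)=[CH:3]\C` has a negative formal charge on C1 and a positive one on N5, with N5 doubly bonded to C3 and carrying a methyl group of its own. The alkene `C/[CH:7]=[CH:6]\CC#N` is the same molecule in all four members: C7 carries a methyl group, and C6 carries a methylene with the cyano group on it. Every product is drawn with a five-membered ring containing one nitrogen.

What changes from member to member is the group on C3, and only that. It sits directly on one of the two carbons that take up a new bond, the one where C3-C6 forms, while C1, at the other end of the dipole, carries only hydrogens. Beside the methyl dipole already on the board we write `[CH2-:1]/[N+:5](C)=[CH:3]\[C:9](C)=O` for the acetyl member, `C=C/C=[N+](\[CH2-])C` for the vinyl member and `[CH2-]/[N+](C)=C\CC` for the ethyl member.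

Two groups stand out in these drawings. In the methyl and ethyl members the atom attached to C3 has single bonds alone, and the ethyl group extends the methyl group by a methylene. In the vinyl and acetyl members that atom carries a double bond, to a carbon in the vinyl member and to an oxygen in the acetyl member, where it bears the label C9. In both of these, a double bond stands directly next to C3-N5.

What is open, then? How high does each barrier stand, and does the group on C3 move it? And which other quantity changes from member to member along with the barrier?

Before an energy goes on the board, we fix the convention. Here the level is ωB97M-V/def2-TZVP//B3LYP-D3(BJ)/def2-SVP in the gas phase, energies are told in electronic energy and a barrier is measured from the separated molecules, save where something else is named.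

Now the heights. The calculation arranges the four members in rising order of the barrier in electronic energy above the separated molecules at ωB97M-V/def2-TZVP//B3LYP-D3(BJ)/def2-SVP in the gas phase: the ethyl member, -0.2 kcal/mol, and the methyl member, -0.1 kcal/mol, and the vinyl member, 0.0 kcal/mol, about the same; the acetyl member, 3.3 kcal/mol. That leaves us with a range of 3.5 kcal/mol between the lowest and the highest value of the barrier in electronic energy above the separated molecules at ωB97M-V/def2-TZVP//B3LYP-D3(BJ)/def2-SVP in the gas phase in the series.

We take the other quantities one at a time, beginning with the energy of the step as a whole, from the two molecules to the ring. Here the members line up in rising order of the reaction energy in electronic energy between the separate, relaxed molecules of the two sides at ωB97M-V/def2-TZVP//B3LYP-D3(BJ)/def2-SVP in the gas phase: the methyl member, -71.1 kcal/mol, and the ethyl member, -70.8 kcal/mol, about the same; the vinyl member, -68.7 kcal/mol; the acetyl member, -57.0 kcal/mol.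

Next we go to the saddle point itself. One more convention comes in here: bond orders are Wiberg bond orders in the IAO basis and charges are IAO charges, at B3LYP-D3(BJ)/def2-SVP. How far have the new bonds come? On the path as a whole, the transition state is early in all four members.

Take C1-C7, the bond at the other end of the dipole from the group. For this bond the members stand in rising order of the share of its change in bond order that C1-C7 has made at the transition state: the ethyl member, 25%, and the methyl member, 27%, and the vinyl member, 30%, about the same; the acetyl member, 44%.

Now C3-C6, on the carbon that carries the group. C3-C6 has covered 24% of the way to its product bond order at the transition state of the methyl member, and C3-C6 has covered 23% of the way to its product bond order at the transition state of the acetyl member. C3-C6 has covered 20% of the way to its product bond order at the transition state of the vinyl member, and C3-C6 has covered 23% of the way to its product bond order at the transition state of the ethyl member. The distance between those two carbons is the plain geometric measure. The optimised structures have a C3-C6 distance of 2.49 Å at the transition state of the methyl member and a C3-C6 distance of 2.66 Å at the transition state of the acetyl member. Beside these stand a C3-C6 distance of 2.63 Å at the transition state of the vinyl member and a C3-C6 distance of 2.52 Å at the transition state of the ethyl member.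

Within a single member, how do the two new bonds stand against each other? C1-C7 and C3-C6 are about equally far along at the transition state of the methyl member, and at the transition state of the ethyl member, C1-C7 and C3-C6 are about equally far along. At the transition state of the acetyl member, C1-C7 is further along than C3-C6.

That leaves the charges on the four carbons that are bonding. On the carbon that carries the group, the members come out in rising order of the charge on C3 at the transition state: the acetyl member, -0.19 e; the ethyl member, -0.13 e, and the vinyl member, -0.13 e, and the methyl member, -0.12 e, about the same. At the other end of the dipole the calculation has them in rising order of the charge on C1 at the transition state: the ethyl member, -0.31 e, and the methyl member, -0.30 e, about the same; the vinyl member, -0.25 e; the acetyl member, -0.18 e. Over on the alkene we write down in rising order of the charge on C6 at the transition state: the ethyl member, -0.19 e, and the methyl member, -0.19 e, and the vinyl member, -0.18 e, about the same; the acetyl member, -0.15 e. The neighbouring alkene carbon carries a charge of -0.16 e on C7 at the transition state of the methyl member and a charge of -0.13 e on C7 at the transition state of the acetyl member. Next to these we write a charge of -0.13 e on C7 at the transition state of the vinyl member and a charge of -0.15 e on C7 at the transition state of the ethyl member.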